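In `C[C:9](C)=[O+:6][O-:1].Clc1ccccc1CC[SH:7]>>C[C:9](C)([O:6][OH:1])[S:7]CCc1ccccc1Cl`, C9 carries two methyl groups and a double bond to O6; O6 bears the positive formal charge, and O1, the terminal oxygen bonded to O6, bears the negative one. In the thiol, S7 carries H7 and a chain of two methylene groups, and that chain ends at a benzene ring with a chlorine atom on the ring carbon next to the point of attachment. The step drawn here, read from left to right, is an addition of the S-H bond of a single thiol molecule across a carbonyl oxide, computed in the gas phase.

The left side holds two separate molecules, the three-carbon carbonyl oxide and the chlorinated arylethyl thiol, and the right side holds one molecule that contains all the atoms of both. Two bonds are new on the product side. C9-S7 forms between the carbon of the carbonyl oxide and the thiol sulfur, and O1-H7 forms at the terminal oxygen. One bond is gone: S7-H7 breaks, and H7 passes from S7 to O1. C9-O6 drops to a single bond in the drawn product. C9 there carries four single bonds, to the two methyl groups, O6 and S7. O6 links C9 to O1, and O1 carries the former H7, which makes a hydroperoxy group on C9. S7 has become a sulfide sulfur, bonded to C9 and to the methylene chain. The product as drawn has no formal charges.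

The energies are electronic, in the gas phase; the geometries come from B3LYP-D3(BJ)/def2-SVP and stay the same at both levels; a reaction energy is the difference between the separate, relaxed molecules of the two sides. This step's reaction energy is -43.9 kcal/mol at M06-2X/def2-TZVP and -42.9 kcal/mol at ωB97M-V/def2-TZVP: a shift of +1.0 kcal/mol. For this class (92 counted steps), the same change of level shifts the reaction energy by +0.9 kcal/mol in the median, by +0.7 kcal/mol to +1.2 kcal/mol in eight of ten; this step, one of those counted, lies inside that span. For a further step in this class, the reaction energy at ωB97M-V/def2-TZVP is estimated as the one at M06-2X/def2-TZVP plus 0.9 kcal/mol, allowing 0.3 kcal/mol (how far that span reaches from its median); such a margin covers the move from one level to the other and says nothing of the error left at the second. For this step the rule yields -43.9 kcal/mol plus 0.9 kcal/mol, that is -43.0 kcal/mol; the calculation at ωB97M-V/def2-TZVP has -42.9 kcal/mol, 0.1 kcal/mol away, inside the margin; if the 0.9 kcal/mol is left out, the gap comes to 1.0 kcal/mol.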